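`C/[N:3]=[N+:4](\C)[N-:1]c1ccc(F)cc1.Cl[C:7]#[CH:5]>>C[N:3]1[N:4](C)[N:1](c2ccc(F)cc2)[CH:5]=[C:7]1Cl`

`C/[N:3]=[N+:4](\C)[N-:1]c1c(F)c(F)c(F)c(F)c1F.Cl[C:7]#[CH:5]>>C[N:3]1[N:4](C)[N:1](c2c(F)c(F)c(F)c(F)c2F)[CH:5]=[C:7]1Cl`

Taken from left to right as drawn, each of the two reactions is a 1,3-dipolar cycloaddition of an azimine to an alkyne.

Both reactions use the same alkyne and the same chain of three nitrogens. On the left-hand side of the 4-fluorophenyl member and of the pentafluorophenyl member stand two separate molecules. One is the azimine, with its chain running N3, N4, N1: N3 carries a methyl group and is double-bonded to N4, N4 carries a methyl group and a formal positive charge, and N1 carries a formal negative charge and an aryl ring. The other is the alkyne, with C7 bearing chlorine, C5 bearing hydrogen, and a triple bond between them.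

On the right-hand side of each reaction stands one molecule, a five-membered ring made of N3, N4, N1, C5 and C7, drawn with its formal charges gone. The new bonds are N3-C7 and N1-C5. N3-N4 drops to a single bond, and C7-C5 drops from a triple to a double bond. No atom leaves either molecule.

The one group that is changed is the aryl ring on N1. The 4-fluorophenyl member has one fluorine, on the ring carbon opposite the attachment point. The pentafluorophenyl member has fluorine on all five ring carbons beyond the attachment point. On both sides of each reaction, the ring is bonded directly to N1, an atom whose bonds change, and every fluorine stands on a ring carbon next to or beyond the attachment carbon.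

Gas phase and electronic energy are common to the four reaction energies; the same structures, those optimised at B3LYP-D3(BJ)/def2-SVP, are used at both levels; a reaction energy is, for both members, the difference between the separate, relaxed molecules of the two sides, left-hand side subtracted from right-hand side; lower means further towards the negative; at 1.0 kcal/mol or less apart, two reaction energies are too close to call.

At M06-2X/def2-TZVP the reaction energy of the 4-fluorophenyl member is -58.3 kcal/mol and that of the pentafluorophenyl member -55.0 kcal/mol: a difference of 3.3 kcal/mol, and the 4-fluorophenyl member lies lower.

Taken at ωB97M-V/def2-TZVP, the reaction energy is -62.0 kcal/mol in the 4-fluorophenyl member's case and -58.2 kcal/mol in the pentafluorophenyl member's: a difference of 3.8 kcal/mol, and the 4-fluorophenyl member lies lower.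

The difference, the pentafluorophenyl member's reaction energy less the 4-fluorophenyl member's, is itself a reaction energy: that of a formal exchange, the pentafluorophenyl member's reaction run forwards and the 4-fluorophenyl member's run backwards.

Putting ωB97M-V/def2-TZVP in place of M06-2X/def2-TZVP shifts the 4-fluorophenyl member's reaction energy by -3.7 kcal/mol and the pentafluorophenyl member's by -3.2 kcal/mol; the difference between the two changes by 0.5 kcal/mol, from +3.3 kcal/mol to +3.8 kcal/mol.

In this class, where 590 pairs of 390 reactions are counted, a pair's difference changes by a median of 0.3 kcal/mol, against 2.8 kcal/mol for a reaction energy alone, both as sizes; in eight pairs out of ten the change is 0.7 kcal/mol or less; of 488 pairs with a lower member at M06-2X/def2-TZVP, that member is still the lower at ωB97M-V/def2-TZVP in 459, the other one in none, and the call is too close in 29; the pairs counted for the class include this pair.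

If a pair is a new one of this class, estimate the difference at ωB97M-V/def2-TZVP by the one at M06-2X/def2-TZVP; eight times out of ten the two lie within 0.7 kcal/mol; in 459 of the 488 ranked pairs the lower member stays the same; a difference changes by 0.3 kcal/mol in the median, a reaction energy on its own shifts by 2.8 kcal/mol: at least twice as much; the 0.7 kcal/mol reflects how the differences scatter, not how accurate either level is.

This pair: a change of 0.5 kcal/mol in the difference, within the 0.7 kcal/mol that covers eight pairs in ten; at M06-2X/def2-TZVP as at ωB97M-V/def2-TZVP, the lower reaction energy belongs to the 4-fluorophenyl member.

How often such an estimate holds was counted on some computed cases of the class; for further cases it may hold less often.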